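The bonds to be made and broken are read from the reaction as drawn, `CC[C:9]#[N+:7][CH2-:3].C[C:5]#[C:8]C1OCCO1>>CC[C:9]1=[N:7][CH2:3][C:5](C)=[C:8]1C1OCCO1`. Two bonds form, C9-C8 and C3-C5, and the drawing has none that breaks. Five atoms carry labels: C3, N7 and C9 in one reactant, C5 and C8 in the other. The step drawn here, read from left to right, is a 1,3-dipolar cycloaddition of a nitrile ylide to an alkyne.

In the ylide `[CH2-:3][N+:7]#[C:9]CC`, C3 is a methylene end with a formal negative charge, N7 carries a formal positive charge, and C9 is joined to N7 by a triple bond and bears the ethyl group. In the alkyne `C[C:5]#[C:8]C1OCCO1`, a triple bond joins C5 and C8; C5 bears a methyl group, and C8 bears a saturated ring with two oxygen atoms. Each end of the chain C3, N7, C9 is thus tied to one alkyne carbon: C3 to C5 and C9 to C8.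

The product `CC[C:9]1=[N:7][CH2:3][C:5](C)=[C:8]1C1OCCO1` holds a five-membered ring. Within that ring, C9 is doubly bonded to N7, C5 is doubly bonded to C8, and C3 is a methylene group between N7 and C5. C8-C5 is drawn triple on the left and double on the right. The methyl group stays on C5, the ethyl group on C9 and the oxygen-bearing ring on C8. The product is drawn with no formal charges.

The drawing leaves open the height of the barrier and the place of the transition state along the path. What follows is electronic energy at B3LYP-D3(BJ)/def2-SVP in the gas phase, with each barrier counted from the complex of the two partners, wherever nothing else is named. By bond order is meant the Wiberg bond order in the IAO basis, by charge the IAO charge. The path has a single stage.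

How high is the barrier? The calculation finds a barrier that comes to 10.4 kcal/mol in electronic energy above the complex of the two partners at B3LYP-D3(BJ)/def2-SVP in the gas phase. Beside it stands a barrier that comes to 11.4 kcal/mol in electronic energy above the complex of the two partners at ωB97M-V/def2-TZVP//B3LYP-D3(BJ)/def2-SVP in the gas phase.

Where does the transition state lie? The transition state comes at 29% of the stretch of the path in which the bonds change. How far have the two forming bonds changed there? At the transition state the two forming bonds stand, on average, at 18% of their change in bond order; under 40% counts as early and over 60% as late, so it is early; the per cent of the stretch measures something else, the place on the way.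

The bonds to look at along the path are C9-C8 and C3-C5: once 48% of the stretch of the path in which the bonds change lies behind, the electronic energy at B3LYP-D3(BJ)/def2-SVP in the gas phase has come to 5.0 kcal/mol above the complex of the two partners; C9-C8 measures 2.23 Å (bond order 0.42), C3-C5 measures 2.27 Å (0.44). Then C9-C8 and C3-C5 come into view once more: once 98% of that stretch lies behind, the energy has come to -62.8 kcal/mol; C9-C8 measures 1.66 Å (bond order 0.97), C3-C5 measures 1.55 Å (0.98).

From the point at 98% of that stretch the energy has 25.2 kcal/mol yet to fall to the minimum at the product end of the path. For the whole step the calculation has a reaction energy of -88.0 kcal/mol in electronic energy between the minima at the two ends of the path at B3LYP-D3(BJ)/def2-SVP in the gas phase.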